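Which groups sit on the reacting atoms? In `C[C:9](C)(C)[NH:6][CH2:7][N:3]=O>>C[C:9](C)(C)[N:3]=O.[NH:6]=[CH2:7]`, a tert-butyl group sits on the amine nitrogen N6 and a nitroso group sits on the methylene carbon C7.

The class of this step gathers steps that start from one molecule, drawn from a public data set and recomputed at one level, in each of which, as here, a carbon-nitrogen bond forms, two carbon-nitrogen bonds break and a carbon-nitrogen single bond becomes a double bond. In the steps of one class the same bonds change and the same ones share an atom; the members have at most 10 non-hydrogen atoms.

What does the reactant look like around those groups? It is one open-chain molecule. C9, the central carbon of the tert-butyl group, bears three methyl groups and is bonded to N6. N6 bears one hydrogen and links C9 to C7. C7 bears two hydrogens and is bonded to N3, the nitroso nitrogen, which has a double bond to oxygen.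

Which bonds change? C9-N6 breaks and C7-N3 breaks. C9-N3 forms, and C7-N6 rises to a double bond. At the saddle point, C9, N6, C7 and N3 form a ring of four atoms.

What comes out? Two molecules. In the nitroso product, N3 now bears the tert-butyl group through the new bond to C9. The other product is methanimine, whose new double bond joins C7 to N6, the nitrogen now bearing only its hydrogen beside that bond.

Measured from the minimum at the reactant end of the path, the two barriers share one level, B3LYP-D3(BJ)/def2-SVP in the gas phase, which also gave geometries and harmonic frequencies; in this class one molecule passes through the saddle point. The zero-point energy is the vibrational energy left at absolute zero; the saddle point's share less the starting point's is added to the electronic barrier. With zero-point energy the barrier of this step reads 62.8 kcal/mol, in electronic energy 64.8 kcal/mol: they differ by the correction, -2.0 kcal/mol. The class is counted over 156 steps: their median correction is -2.5 kcal/mol, and four in five of them fall between -3.6 kcal/mol and -1.6 kcal/mol; the step told here lies inside that range. A margin of 1.1 kcal/mol around the electronic barrier less 2.5 kcal/mol took in at least four in five of these steps: keep it for a further step. On this step the rule predicts 62.3 kcal/mol, the calculation finds 62.8 kcal/mol, 0.5 kcal/mol away, inside the margin. On the same geometries the more reliable ωB97M-V/def2-TZVP gives this step an electronic barrier of 74.1 kcal/mol.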